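The first side of this chain has two molecules. One is formaldehyde, `[CH2:6]=[O:2]`, with its carbonyl oxygen O2 and its carbon C6. The other is `C=C(N)NC(=O)O`, with labels `N[C:8](=[CH2:4])[NH:7][C:5](=O)O`. As drawn it is a terminal alkene. C4 is the methylene carbon, and C8, the inner alkene carbon, carries two nitrogens. One of them is a plain amino group. The other is N7, which has one hydrogen and also carries C5, the carbon of a carboxylic acid group. N7 sits between an alkene carbon and a carboxyl carbon, and both of those bonds to nitrogen are drawn as single bonds.

An atom keeps its label through the whole chain. Among like atoms of a molecule, which one carries a label on is our convention, no finding. From the first structure to the last, by the labels: C6-N7, C8-O2, C5-C8 and N7-C4 are there at the end and were not at the start; N7-C8 and N7-C5 were there at the start and are not at the end.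

That is the balance over both steps. Which of these changes belongs to which step? What does the molecule at the joint of the two steps look like? How high does each barrier stand, and how far has each bond come at its saddle point?

Take the first step. In step 1 C6-N7 and C8-O2 form and N7-C8 breaks. Read off the drawings, the formaldehyde unit is set in between the alkene carbon and the nitrogen: its carbon takes N7 and its oxygen takes C8. The product is `C=C(N)OCNC(=O)O`, with labels `N[C:8]([O:2][CH2:6][NH:7][C:5](=O)O)=[CH2:4]`. In it C8 is bonded to O2, O2 to C6 and C6 to N7. An oxygen and a methylene group now stand where C8 and N7 were bonded directly. C6-O2 drops to a single bond. N7 keeps its hydrogen and its carboxylic acid group at C5, C8 keeps its amino group, and the double bond between C8 and C4 is drawn here as well. C6 has two hydrogens in formaldehyde and two in this product. There is no ring in this molecule.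

What does this insertion cost? All energies here are electronic energies, without zero-point or thermal corrections, at B3LYP-D3/TZVP in the gas phase; a barrier counts from the side before its step, each molecule optimised on its own. The energies are the RGD1 data set's own, at B3LYP-D3/TZVP; the set tied each saddle point to its reaction by a trained classifier and reports no path followed from any of them at a DFT level; bond orders and charges are ours, at B3LYP-D3(BJ)/def2-SVP on its geometries. The calculation finds a barrier of 55.1 kcal/mol for step 1. Beside it stands a reaction energy of -13.8 kcal/mol for step 1.

At the saddle point the reacting atoms C6, N7, C8 and O2 form a ring of four atoms. How far has each of the changing bonds come there? The charges are IAO charges and the bond orders are of Wiberg's kind, in the IAO basis, at B3LYP-D3(BJ)/def2-SVP on the data set's geometries. The computed picture has C6-N7 with a bond order of 0.79 at the saddle point of step 1, C8-O2 with a bond order of 0.19 and N7-C8 with a bond order of 0.29. The bond inside the formaldehyde unit appears as C6-O2 with a bond order of 1.23. The optimised structure has lengths of 1.57 Å for C6-N7 and 2.28 Å for C8-O2 and 2.14 Å for N7-C8.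

Now the second step, which begins with `[CH2:4]=[C:8](N)[O:2][CH2:6][NH:7][C:5](=O)O` alone. In step 2 C5-C8 and N7-C4 form and N7-C5 breaks. By its label, N7 is bonded in this reactant to C6, to one hydrogen and to C5. In the product the carboxylic acid group at C5 is bonded to C8, and N7 has taken the methylene carbon C4. C8-C4 drops to a single bond. The product is `NC1(C(=O)O)CNCO1`, with labels `N[C:8]1([C:5](=O)O)[O:2][CH2:6][NH:7][CH2:4]1`. It contains a five-membered ring. Round that ring stand C8, O2, C6, N7 and C4. C8 has four different neighbours: the amino group, the carboxyl carbon C5, the ring oxygen O2 and the ring carbon C4. N7 is a ring amine with one hydrogen, flanked by the two methylene carbons C6 and C4.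

At this saddle point too the reacting atoms, C5, C8, C4 and N7, form a ring of four atoms. How high is the barrier here? Computed for this rearrangement is a barrier of 86.2 kcal/mol for step 2. The other direction has a reverse barrier of 74.2 kcal/mol for step 2. The balance of the two sides is a reaction energy of 12.0 kcal/mol for step 2. And the bonds? In the saddle point structure one finds C5-C8 with a bond order of 0.57 at the saddle point of step 2, N7-C4 with a bond order of 0.44 and N7-C5 with a bond order of 0.80. The alkene bond appears as C8-C4 with a bond order of 1.18. The geometry shows lengths of 1.78 Å for C5-C8 and 2.10 Å for N7-C4 and 1.55 Å for N7-C5.

With the last structure reached, what does the profile look like when both steps are laid end to end? Each step is an entry of its own in the data set; we have joined them: one entry's product is the next entry's reactant, and its energies in the two entries agree within 0.05 kcal/mol. Whether a molecule would take this road, the numbers do not say. On that footing we have the product of step 1 lying 13.8 kcal/mol below the starting molecules. For that molecule there are two directions: from the product of step 1 it is 68.9 kcal/mol back over step 1's saddle point and 86.2 kcal/mol on over step 2's: the way back is the lower one. On the barriers of the two steps: judged by electronic energy, step 2 is the slowest step of this chain: its barrier, 86.2 kcal/mol, is the largest, and it is also the largest rise to any later saddle point. In the joined chain, step 2's barrier, 86.2 kcal/mol, is counted from the product of step 1, which lies 13.8 kcal/mol below the starting molecules: so the saddle point of step 2 lies 72.4 kcal/mol above the starting molecules. As for the top: the saddle point of step 2, 72.4 kcal/mol above the starting molecules, is the highest point of this chain. And for the ring product: the end of this chain lies 1.8 kcal/mol below the starting molecules.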